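What exactly changes in this step, and what stands at each atom that reacts?

Look at the groups on and next to the reacting atoms, as the drawing gives them: `C[N+:7](=[CH2:2])[N-:1]C(=O)C(F)(F)F.c1coc(C[C:5]#[CH:9])n1>>C[N:7]1[CH2:2][CH:9]=[C:5](Cc2ncco2)[N:1]1C(=O)C(F)(F)F`.

As drawn, from left to right, this step is a 1,3-dipolar cycloaddition of an azomethine imine to an alkyne.

One reactant is neutral overall and carries two formal charges. N7 has the positive charge and a methyl group, and a double bond joins it to C2, a methylene end with two hydrogens. N1 has the negative charge, is joined to N7, and bears a trifluoroacetyl group: a carbonyl carbon bonded to N1 and to a trifluoromethyl group. The other reactant is a terminal alkyne. C9 is its end carbon and bears one hydrogen. C5, joined to C9 by the triple bond, bears a methylene group, and that methylene links the alkyne to an oxazole ring at the ring carbon between oxygen and nitrogen.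

The right side shows one molecule with no formal charges. Its new ring has five members, in the order N7, C2, C9, C5, N1, and the two nitrogens are neighbours in it, each with one group outside the ring. Two bonds are new. C2-C9 forms, which ties the methylene end to the hydrogen-bearing end of the alkyne. N1-C5 forms, which ties the acylated nitrogen to the alkyne carbon with the oxazole-bearing methylene. C2-N7 drops to a single bond. C9-C5 drops to a double bond. No pair of atoms bonded on the left comes apart on the right.

The geometries come from B3LYP-D3(BJ)/def2-SVP and stay the same at both levels; the energies are electronic, in the gas phase; by reaction energy is meant the difference between the separate, relaxed molecules of the two sides. This step's reaction energy is -65.3 kcal/mol at B3LYP-D3(BJ)/def2-SVP and -54.9 kcal/mol at B3LYP-D3(BJ)/def2-TZVP; that is a shift of +10.4 kcal/mol. In this class, with 448 steps counted, the shift has its median at +9.2 kcal/mol; +8.2 kcal/mol to +10.2 kcal/mol holds eight of ten; this step is among those counted and lies over that span. With a further step of this class in hand, its reaction energy at B3LYP-D3(BJ)/def2-SVP plus 9.2 kcal/mol stands for the one at B3LYP-D3(BJ)/def2-TZVP, allowing 1.0 kcal/mol (how far that span reaches from its median); such a margin covers the move from one level to the other and says nothing of the error left at the second. This step by the rule: -65.3 kcal/mol plus 9.2 kcal/mol comes to -56.1 kcal/mol; the value computed at B3LYP-D3(BJ)/def2-TZVP is -54.9 kcal/mol; the difference, 1.2 kcal/mol, is outside the margin; the rule aside, 10.4 kcal/mol separates the value at B3LYP-D3(BJ)/def2-SVP from the value at B3LYP-D3(BJ)/def2-TZVP.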